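Question: for the fragmentation `[H]/N=[C:9](C)\[CH:3]=[C:2](\N)[OH:1]>>[H]/N=[C:9](/C)[OH:1].N[C:2]#[CH:3]`, how high is the barrier, how long are the breaking bonds at the saddle point, and where on the path does the transition state stand?

The forecaster saw first a four-centre fragmentation and reasoned from there. The drawn structures say this much. In `[H]/N=[C:9](C)\[CH:3]=[C:2](\N)[OH:1]` the hydroxyl oxygen O1 sits on C2, which also carries an amino group. C2 is doubly bonded to C3, and C3 is singly bonded to the imine carbon C9, which bears a methyl group. In the products the oxygen stands on C9 in `[H]/N=[C:9](/C)[OH:1]`, and C2 and C3 are left as the two carbons of the triple bond in `N[C:2]#[CH:3]`. C9-O1 forms, C9-C3 breaks and C2-O1 breaks, and the reacting atoms C9, C3, C2 and O1 form a ring of four atoms at the transition state.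

The forecaster reasoned that a shift of this kind within so small a cycle would be electronically unfavourable. It thought that the amino group on C2 would help the oxygen to leave, and that the imine nitrogen would make C9 ready to accept it. The forecaster judged that neither effect would remove the basic cost of the cyclic array, so the barrier was expected to be a demanding one. The forecaster assumed that the products would lie above the conjugated starting material, since an aminoacetylene was thought to be a costly fragment. From this it inferred that the transition state should look like the products, with both breaking bonds expected to be stretched a long way. Of the two, the carbon-carbon bond was expected to be the more stretched, since the forecaster argued that such bonds start out longer.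

Now the geometry of the optimised structures. The carbon-carbon bond starts as C9-C3 at 1.46 Å at the reactant end of the path and the saddle point has C9-C3 at 1.57 Å at the transition state. The forecast of 2.10 Å for C9-C3 was 0.53 Å too long. The bond from the enol carbon to oxygen is found as C2-O1 at 1.35 Å at the reactant end of the path, and then as C2-O1 at 2.13 Å at the transition state. On this length, the forecast of 1.95 Å for C2-O1 was 0.18 Å too short. The new bond appears as C9-O1 at 1.61 Å, against C9-O1 at 1.37 Å at the product end of the path.

How far has each bond come? A word on terms: by bond order is meant the Wiberg bond order in the IAO basis, by charge the IAO charge, at B3LYP-D3(BJ)/def2-SVP. In these terms C2-O1 stands at 79% of its change in bond order at the transition state, and C9-O1 stands at 62% of its change in bond order. For the carbon-carbon bond, C9-C3 stands at 27% of its change in bond order. The two breaking bonds can be set side by side: the bond order of C2-O1 at the transition state, 0.23, is smaller than that of C9-C3, 0.82. As for the sequence, along the path C2-O1 changes before C9-C3, and along the path C9-C3 lags behind C9-O1. The path has a single stage. Over the ring, the three forming and breaking bonds have made 56% of their change in bond order on average at the transition state. Regarding the position on the path, the blind forecast that the transition state would be late does not hold: this is a central transition state.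

The oxygen carries -0.46 e on O1 at the reactant end of the path and -0.60 e on O1 at the transition state. Its new partner shows 0.19 e on C9 at the reactant end of the path and 0.33 e on C9 at the transition state.

What remains is the energy. By convention, energies are given in electronic energy at M06-2X/def2-TZVP//B3LYP-D3(BJ)/def2-SVP in the gas phase, unless something else is named, and a barrier is counted from the minimum at the reactant end of the path. The two ends of the path are separated by a reaction energy in electronic energy between the minima at the two ends of the path at M06-2X/def2-TZVP//B3LYP-D3(BJ)/def2-SVP in the gas phase that comes to 37.1 kcal/mol. The calculation finds a barrier in electronic energy above the minimum at the reactant end of the path at M06-2X/def2-TZVP//B3LYP-D3(BJ)/def2-SVP in the gas phase that comes to 95.4 kcal/mol. The blind forecast of 65.0 kcal/mol for the barrier in electronic energy above the minimum at the reactant end of the path at M06-2X/def2-TZVP//B3LYP-D3(BJ)/def2-SVP in the gas phase was 30.4 kcal/mol too low.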